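`Br[C:9]#[N+:6][O-:2].[CH2:5]=[O:4]>>Br[C:9]1=[N:6][O:2][CH2:5][O:4]1`

`[CH:9]#[N+:6][O-:2].[CH2:5]=[O:4]>>[CH:9]1=[N:6][O:2][CH2:5][O:4]1`

The two reactions shown share their class: either one, taken from left to right as drawn, is a 1,3-dipolar cycloaddition of a nitrile oxide to a carbonyl group.

The bromo member and the hydrogen member share their carbonyl partner, `[CH2:5]=[O:4]`, in which C5 is doubly bonded to O4. Beside it on each left-hand side stands a nitrile oxide: C9 is triply bonded to N6, which carries a formal positive charge and is joined to O2, which carries a formal negative charge. Each right-hand side is one uncharged ring of five atoms, running C9, N6, O2, C5, O4. This ring has two bonds that the left-hand side lacks, C9-O4 and O2-C5. O4-C5 drops to a single bond, and C9-N6, triple on the left-hand side, is double on the right-hand side. No bond breaks as drawn. The one group changed is the substituent on C9: a bromine atom in the bromo member, a hydrogen atom in the hydrogen member. On both sides it sits directly on C9, an atom whose bonds change.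

Right-hand side less left-hand side, taken between the separate, relaxed molecules of the two sides: that is either member's reaction energy; the reaction energies compared come from the single level B3LYP-D3(BJ)/def2-SVP, for the gas phase; the same structures, optimised at B3LYP-D3(BJ)/def2-SVP, are used for both kinds of energy, and the harmonic frequencies come from that level; reaction energies are ranked with their signs, the more negative being the lower, and not ranked at 1.0 kcal/mol or less apart; zero-point correction means adding, for each molecule, the energy that its harmonic vibrations keep at absolute zero.

Taken in electronic energy, the reaction energy is -38.9 kcal/mol in the bromo member's case and -35.0 kcal/mol in the hydrogen member's: the bromo member is lower in reaction energy by 3.9 kcal/mol.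

In the zero-point-corrected energy the reaction energy of the bromo member is -34.0 kcal/mol and that of the hydrogen member -28.8 kcal/mol, so that the bromo member lies 5.2 kcal/mol lower.

The hydrogen member's reaction energy less the bromo member's equals the energy of an exchange on paper, in which the hydrogen member's reaction runs forwards and the bromo member's backwards.

The step from electronic energy to the zero-point-corrected energy changes the reaction energy of the bromo member by +4.9 kcal/mol and that of the hydrogen member by +6.2 kcal/mol: the difference goes from +3.9 kcal/mol to +5.2 kcal/mol, a change of 1.3 kcal/mol.

From 42 reactions of this class 42 pairs were formed and counted: the median sizes are 4.4 kcal/mol for the shift of a reaction energy and 1.2 kcal/mol for the change of a difference; in eight pairs out of ten the change stays at 1.5 kcal/mol or less; a lower member can be named in electronic energy in 40 pairs: in the zero-point-corrected energy the same member is lower in 40, the other in none, and the call is too close in none; this pair was itself counted.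

For one more pair from the class, no correction is applied: the difference in electronic energy is taken over in the zero-point-corrected energy, and eight times out of ten that misses by 1.5 kcal/mol or less; of the 40 ranked pairs the ranking survives in 40; the 1.2 kcal/mol of a difference compares with 4.4 kcal/mol for a reaction energy on its own: at least double; the counts compare one setting with the other and give no verdict on the harmonic treatment.

Carried over unchanged, this pair's difference would be off by 1.3 kcal/mol, within the 1.5 kcal/mol allowed; the bromo member stays the lower member, in electronic energy and in the zero-point-corrected energy.

How often such an estimate holds was counted on some computed cases of the class; for further cases it may hold less often.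

With the geometries unchanged, a better level, ωB97M-V/def2-TZVP, gives electronic reaction energies of -47.5 kcal/mol for the bromo member and -41.9 kcal/mol for the hydrogen member.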